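`Fc1ccccc1[C@:11]12[CH:5]=[CH:2][C@H:9]([CH:10]=[CH:8]1)[CH2:1][CH2:4]2>>Fc1ccccc1-[c:11]1[cH:5][cH:2][cH:9][cH:10][cH:8]1.[CH2:1]=[CH2:4]`

`c1coc([C@@:11]23[CH:5]=[CH:2][C@@H:9]([CH:10]=[CH:8]2)[CH2:1][CH2:4]3)c1>>c1coc(-[c:11]2[cH:5][cH:2][cH:9][cH:10][cH:8]2)c1.[CH2:1]=[CH2:4]`

Read from left to right, both reactions drawn here are of one class: each is a retro-Diels-Alder loss of an alkene from a bicyclooctadiene to an arene.

In both reactions the core is the same bicyclooctadiene, and every labelled atom has the same place in it. C11 and C9 are the bridgehead carbons, and three bridges link them: C5 and C2, joined by a double bond; C8 and C10, joined by a double bond; and C4 and C1, two methylene carbons joined by a single bond. C9 carries a hydrogen. Read from the drawn reactant to the drawn products, two bonds break, C11-C4 and C9-C1, and no bond forms between atoms that were apart. C1-C4 rises to a double bond. C11-C5, C11-C8, C2-C9 and C9-C10 gain double-bond character, and C5-C2 and C10-C8, drawn double in the reactant, become bonds of an arene ring made up of C11, C5, C2, C9, C10 and C8.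

The one group that changes is the group on C11, and it stands directly on an atom that loses a bond. In the 2-fluorophenyl member it is a benzene ring with fluorine on the carbon next to the point of attachment. In the 2-furyl member it is a furan ring attached through the carbon next to its oxygen. Each reaction gives ethene, from C1 and C4, and the new arene ring, which keeps its group on C11 through a single bond.

Electronic energy and the gas phase hold for every barrier here; a barrier means, for both members, the height above the reactant at its lowest located minimum; gaps of 1.0 kcal/mol or less are left uncalled; no structure is optimised anew for either level: the geometries are those of B3LYP-D3(BJ)/def2-SVP.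

At M06-2X/def2-TZVP one finds a barrier of 30.8 kcal/mol for the 2-fluorophenyl member and of 29.1 kcal/mol for the 2-furyl member; the 2-furyl member's is the lower by 1.7 kcal/mol.

At ωB97M-V/def2-TZVP the calculation gives 34.1 kcal/mol for the 2-fluorophenyl member and 32.6 kcal/mol for the 2-furyl member: the 2-furyl member has the lower one, by 1.5 kcal/mol.

With the change of level the 2-fluorophenyl member's barrier moves by +3.3 kcal/mol and the 2-furyl member's by +3.5 kcal/mol; taken as the 2-furyl member's barrier less the 2-fluorophenyl member's, the gap is -1.7 kcal/mol at M06-2X/def2-TZVP and -1.5 kcal/mol at ωB97M-V/def2-TZVP, a move of 0.2 kcal/mol.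

For the 86 pairs counted in this class, which 83 reactions make up, the same change of level moves a barrier by 3.2 kcal/mol in the median and a pair's gap by 0.1 kcal/mol, sizes without sign; eight of ten gaps move by 0.3 kcal/mol or less; 38 of the pairs have a gap that is called at M06-2X/def2-TZVP: at ωB97M-V/def2-TZVP the order is kept in 35 of these, turned round in none and too close to call in 3; the count holds this pair too.

For a further pair of this class, the gap at M06-2X/def2-TZVP carries over to ωB97M-V/def2-TZVP as it is, within 0.3 kcal/mol in eight cases of ten; the barriers themselves move at least twice as far: 3.2 kcal/mol in the median against 0.1 kcal/mol; none of these numbers says how accurate either level is.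

Here the gap moves by 0.2 kcal/mol and so lies within the 0.3 kcal/mol that eight of ten keep; the pair's order holds: the 2-furyl member has the lower barrier at M06-2X/def2-TZVP and at ωB97M-V/def2-TZVP.

How often such an estimate holds was counted on some computed cases of the class; for further cases it may hold less often.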